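What is the barrier of this step, when one saddle point can be quoted as so many numbers?

Look at the drawing, `CC(C)O[C:5]1=[C:8](Cl)[CH2:3][S:7](=O)(=O)[CH2:4]1>>CC(C)O[C:5]([C:8](Cl)=[CH2:3])=[CH2:4].O=[S:7]=O`, where the isopropoxy group sits on C5 and the chlorine sits on C8. These two carbons carry the ring double bond, and each is bonded to a methylene group: C4 to C5, and C3 to C8. S7 holds its two oxygens and links C3 and C4 in a five-membered ring. C3-S7 and C4-S7 break, and sulfur dioxide leaves. C3-C8 rises to a double bond, C5-C4 rises to a double bond, and C8-C5 drops to a single bond.

As drawn, from left to right, this step is a cheletropic loss of sulfur dioxide from a 3-sulfolene to a diene.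

The forecaster reasoned that neither substituent takes part in the breaking bonds. It expected them to lower the barrier slightly by weakening the carbon-sulfur bonds. The forecaster argued that trading two sigma bonds to sulfur for one additional pi bond and free sulfur dioxide should be uphill in electronic energy. The forecaster expected the adjacent chlorine and alkoxy group to twist the product diene and weaken its conjugation. That should leave the reaction less downhill than the unsubstituted case. The forecaster guessed a figure for each of the barrier and the reaction energy.

Unless something else is named, an energy here is an electronic energy at ωB97M-V/def2-TZVP on geometries from B3LYP-D3(BJ)/def2-SVP in the gas phase, and a barrier is counted from the reactant at its lowest located minimum.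

The calculation finds a barrier in electronic energy above the reactant at its lowest located minimum at ωB97M-V/def2-TZVP//B3LYP-D3(BJ)/def2-SVP in the gas phase that comes to 32.4 kcal/mol. For the height of this climb, the blind forecast of 34.0 kcal/mol for the barrier in electronic energy above the reactant at its lowest located minimum at ωB97M-V/def2-TZVP//B3LYP-D3(BJ)/def2-SVP in the gas phase was 1.6 kcal/mol too high, which counts as a hit.

The first correction is the vibrational zero point, which brings a barrier in electronic energy with zero-point energy above the reactant at its lowest located minimum at ωB97M-V/def2-TZVP//B3LYP-D3(BJ)/def2-SVP in the gas phase that comes to 30.6 kcal/mol. The enthalpy of activation is the enthalpy of the saddle point minus that of the reactant, a difference that takes in the zero-point and thermal terms beside the electronic energy. For that quantity the calculation has a barrier in enthalpy above the reactant at its lowest located minimum at ωB97M-V/def2-TZVP//B3LYP-D3(BJ)/def2-SVP in the gas phase that comes to 30.8 kcal/mol. Free energy comes next, and the harmonic treatment gives a barrier in free energy (harmonic, 1 atm) above the reactant at its lowest located minimum at ωB97M-V/def2-TZVP//B3LYP-D3(BJ)/def2-SVP in the gas phase that comes to 30.6 kcal/mol. The low modes treated after Grimme give a barrier in free energy (low modes after Grimme, 1 atm) above the reactant at its lowest located minimum at ωB97M-V/def2-TZVP//B3LYP-D3(BJ)/def2-SVP in the gas phase that comes to 30.4 kcal/mol. The standard state is the remaining choice, and the harmonic treatment there gives a barrier in free energy (harmonic, 1 M) above the reactant at its lowest located minimum at ωB97M-V/def2-TZVP//B3LYP-D3(BJ)/def2-SVP in the gas phase that comes to 30.6 kcal/mol. With the low modes after Grimme, the same choice gives a barrier in free energy (low modes after Grimme, 1 M) above the reactant at its lowest located minimum at ωB97M-V/def2-TZVP//B3LYP-D3(BJ)/def2-SVP in the gas phase that comes to 30.4 kcal/mol.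

Now keep the geometries and change the method. Keeping the structures of the saddle point and of the minima on both sides as B3LYP-D3(BJ)/def2-SVP gave them, the barrier in electronic energy above the reactant at its lowest located minimum in the gas phase is 18.2 kcal/mol at B3LYP-D3(BJ)/def2-SVP, 30.8 kcal/mol at M06-2X/def2-TZVP, 26.7 kcal/mol at ωB97X-D/def2-SVP, 32.2 kcal/mol at ωB97X-D/def2-TZVP and 32.4 kcal/mol at ωB97M-V/def2-TZVP. Read as a shift, set against B3LYP-D3(BJ)/def2-SVP, M06-2X/def2-TZVP//B3LYP-D3(BJ)/def2-SVP raises the barrier, counted from the reactant at its lowest located minimum, by 12.5 kcal/mol, both in electronic energy in the gas phase. In the same way, set against B3LYP-D3(BJ)/def2-SVP, ωB97X-D/def2-SVP//B3LYP-D3(BJ)/def2-SVP raises the barrier, counted from the reactant at its lowest located minimum, by 8.5 kcal/mol, both in electronic energy in the gas phase. Likewise, set against B3LYP-D3(BJ)/def2-SVP, ωB97X-D/def2-TZVP//B3LYP-D3(BJ)/def2-SVP raises the barrier, counted from the reactant at its lowest located minimum, by 13.9 kcal/mol, both in electronic energy in the gas phase.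

That leaves where the step leads. The path shows a -2.3 kcal/mol reaction energy in electronic energy between the minima at the two ends of the path at B3LYP-D3(BJ)/def2-SVP in the gas phase. The same ends give an 11.5 kcal/mol reaction energy in electronic energy between the minima at the two ends of the path at ωB97M-V/def2-TZVP//B3LYP-D3(BJ)/def2-SVP in the gas phase. The separated products show a 14.6 kcal/mol reaction energy in electronic energy between the separate, relaxed molecules of the two sides at ωB97M-V/def2-TZVP//B3LYP-D3(BJ)/def2-SVP in the gas phase. The blind forecast of 13.0 kcal/mol for the reaction energy in electronic energy between the separate, relaxed molecules of the two sides at ωB97M-V/def2-TZVP//B3LYP-D3(BJ)/def2-SVP in the gas phase was 1.6 kcal/mol too low, which counts as a hit.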